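`C=CC[N+:8](=[CH2:5])[O-:6].C[C:2]#[CH:9]>>C=CC[N:8]1[CH2:5][C:2](C)=[CH:9][O:6]1`

`C=CC[N+:8](=[CH2:5])[O-:6].CS[C:2]#[CH:9]>>C=CC[N:8]1[CH2:5][C:2](SC)=[CH:9][O:6]1`

Read from left to right, both reactions drawn here are of one class: each is a 1,3-dipolar cycloaddition of a nitrone to an alkyne.

Same in both: the nitrone, with an allyl group on N8. N8 holds the formal positive charge, O6 the formal negative charge, and a double bond joins N8 to the methylene carbon C5. The allyl double bond carries no labels and stands as drawn in both products. The partner is a terminal alkyne each time: C2 and C9 share a triple bond, and C9 bears a hydrogen. The bond changes are shared as well. Two bonds form, C5-C2 and O6-C9, and no bond breaks outright. C5-N8 drops to a single bond, and C2-C9 drops to a double bond. The one thing changed is the group on C2, an atom that gains a bond, which puts the group directly on a reacting atom. The methyl member has a methyl group there: its alkyne is propyne. The methylthio member has a methylthio group there, attached to C2 through sulfur. Each product is a ring of five atoms, running N8, C5, C2, C9, O6 and back to N8, with a double bond between C2 and C9 and the group still on C2. N8 and O6 are neutral in the products.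

Each structure is optimised at B3LYP-D3(BJ)/def2-SVP, and the harmonic frequencies are computed on it at the same level; the barriers are told at B3LYP-D3(BJ)/def2-SVP, in the gas phase, all of them; the two barriers have one kind of zero: the separated molecules; which barrier is the lower is said only for gaps over 1.0 kcal/mol; zero-point-corrected means that the zero-point energy of the harmonic vibrations is added to the electronic energy.

For the methyl member the barrier in electronic energy is 10.3 kcal/mol, for the methylthio member it is 5.6 kcal/mol; the methylthio member's is the lower by 4.7 kcal/mol.

In the zero-point-corrected energy the calculation gives 11.7 kcal/mol for the methyl member and 6.9 kcal/mol for the methylthio member; the methylthio member's is the lower by 4.8 kcal/mol.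

The change from electronic energy to the zero-point-corrected energy moves the methyl member's barrier by +1.4 kcal/mol and the methylthio member's by +1.3 kcal/mol; the gap, the methylthio member's barrier less the methyl member's, goes from -4.7 kcal/mol to -4.8 kcal/mol: a move of 0.1 kcal/mol.

Among 266 counted pairs that 274 reactions of the class form, a single barrier moves by a median of 1.2 kcal/mol, the gap of a pair by a median of 0.1 kcal/mol, signs left aside; eight of ten gaps keep within 0.3 kcal/mol; 183 of the pairs have a gap that is called in electronic energy: in the zero-point-corrected energy the order is kept in 178 of these, turned round in none and too close to call in 5; the count holds this pair too.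

Where a further pair of the class comes in, the estimate of the gap in the zero-point-corrected energy is the gap in electronic energy, to within 0.3 kcal/mol in eight cases of ten; against a gap's 0.1 kcal/mol, a barrier's own median move is 1.2 kcal/mol: twice as much or more; what is counted is how the change of the kind of energy carries through a pair, not the error of the harmonic treatment.

This pair's gap moves by 0.1 kcal/mol, within the 0.3 kcal/mol that eight of ten keep; and the order stands: the lower barrier is the methylthio member's in electronic energy and in the zero-point-corrected energy.

How often such an estimate holds was counted on some computed cases of the class; for further cases it may hold less often.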